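Read the groups off the drawing with me, starting here: `CC(C)Cc1ccc[n:6][c:5]1[N:8]=[N+:9]=[N-:2]>>CC(C)Cc1ccc[n:6]2[c:5]1[n:8][n:9][n:2]2`. The step drawn here, read from left to right, is an azide-tetrazole ring closure. What sits at the reacting atoms? On the left you have a pyridine with substituents on two neighbouring ring carbons. C5 is the ring carbon next to the ring nitrogen N6, and it carries the azide group, a chain of three nitrogens attached through N8. On the ring carbon next to C5 you find the isobutyl group. N6 carries no substituent. Where are the formal charges? N9, the middle atom of the chain, is drawn with a plus charge, and N2, the far end of the chain, with a minus charge. Now look at the right side. You have one molecule with the same atoms, drawn with two rings that share one bond: a six-membered ring and a five-membered ring of four nitrogens and one carbon. Which bond is new? It is N6-N2: the far end of the chain closes onto the ring nitrogen. Which bond is gone? None is, because the drawing breaks no bond. C5-N8, a single bond on the left, gains double-bond character on the right. And the formal charges? The right side is drawn with none. The geometries, the harmonic frequencies and the energies all come from one level, B3LYP-D3(BJ)/def2-SVP in the gas phase; a reaction energy here is the product side's energy less the reactant side's, taken between the reactant and the product, each at its lowest located minimum; throughout this class one molecule becomes another; 298.15 K, every species an ideal gas at 1 atm. This step has an electronic reaction energy of -0.4 kcal/mol; in free energy it stands at 1.5 kcal/mol: a correction of +1.9 kcal/mol. By itself the entropy term is +1.6 kcal/mol: no molecule is gained or lost, so little free motion is traded for vibration or back; beside the entropy term stands +0.3 kcal/mol of zero-point energy and thermal enthalpy. Over all 14,077 computed steps in which one molecule becomes another, whatever their class, none larger than 26 non-hydrogen atoms, the correction has a median of 0.0 kcal/mol, and four in five lie between -1.7 kcal/mol and +2.8 kcal/mol; without a class to go by, the estimate is the electronic reaction energy itself, give or take 2.8 kcal/mol. Narrowed to this class (401 counted steps) the median correction is +2.2 kcal/mol and four in five fall between +1.9 kcal/mol and +2.7 kcal/mol; this step's own correction lies at the lower end of that range. For a further step of the class: add 2.2 kcal/mol to its electronic reaction energy to obtain the one in free energy; margin 0.5 kcal/mol (how far that range reaches from its median); a margin here is on the correction alone, not on the reaction energy's own accuracy. Here the rule by the count of molecules leaves -0.4 kcal/mol as it stands, and the calculation gives 1.5 kcal/mol: a gap of 1.9 kcal/mol, inside that rule's margin of 2.8 kcal/mol. Worked with the class's median, -0.4 kcal/mol plus 2.2 kcal/mol comes to 1.8 kcal/mol, 0.3 kcal/mol from the computed 1.5 kcal/mol, inside the class's margin of 0.5 kcal/mol; here the class's rule comes nearer. On the same geometries the more reliable ωB97M-V/def2-TZVP gives this step an electronic reaction energy of -6.2 kcal/mol. In free energy that makes -4.3 kcal/mol, which is downhill, not uphill.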